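Which bonds have to be made and broken in `Clc1ccc([C@@H:4]([C:5]#[CH:2])[O:6][CH:3]=[CH2:7])cc1>>Clc1ccc([CH:4]=[C:5]=[CH:2][CH2:7][CH:3]=[O:6])cc1`, and what barrier does this step have?

The step drawn here, read from left to right, is a propargyl Claisen-type [3,3]-sigmatropic rearrangement to an allene.

C7-C2 has to form and O6-C4 has to break. These are the only two bonds that appear or vanish between the drawn structures, and four other bonds change their order. The reactant is a vinyl ether of a secondary propargylic alcohol, and O6 links its two carbon fragments. On one side of O6 stands the vinyl group, with C3 bound to the oxygen and C7 as its methylene end. On the other side stands C4, a stereocentre that bears one hydrogen, a benzene ring with a chlorine atom para to C4, and an ethynyl group made of C5 and C2. C2 is the terminal alkyne carbon and carries one hydrogen. Read along the chain, the reacting atoms run C7, C3, O6, C4, C5, C2, and the two ends of that chain are the atoms to be joined. At the saddle point these reacting atoms form a ring of six atoms. C3-O6 rises to a double bond and C7-C3 drops to a single bond. On the other fragment, C4-C5 rises to a double bond and C5-C2 drops from a triple to a double bond. The chlorinated benzene ring stays as drawn. In the product, C3 bears a hydrogen and a doubly bound O6 as an aldehyde group, C7 is a methylene group joining C3 to C2, and C4, C5 and C2 make up an allene with C5 at its centre.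

The geometries come from B3LYP-D3(BJ)/def2-SVP; the barriers, electronic energies in the gas phase, count from the reactant at its lowest located minimum.

This step's barrier is 31.1 kcal/mol at M06-2X/def2-TZVP and 30.1 kcal/mol at ωB97M-V/def2-TZVP: it moves by -1.0 kcal/mol.

Of its class 112 steps are computed alike: for them that move has a median of -1.2 kcal/mol, and eight of ten lie between -1.8 kcal/mol and -0.9 kcal/mol: this step lies inside that span.

The barrier at M06-2X/def2-TZVP with the class's median added came within 0.6 kcal/mol of the barrier at ωB97M-V/def2-TZVP in eight of ten or more of these steps: allow for as much on a next step of the class.

This step's own sum, 29.9 kcal/mol, misses its barrier at ωB97M-V/def2-TZVP by 0.2 kcal/mol: within the allowance.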